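Which bonds have to be made and broken, by their atom labels? Read them off the reaction as drawn: `[H]/N=C/[C:2](=O)[CH2:9][CH:3](C)C>>C[C:3](C)=[CH2:9].[H]/N=C/[CH:2]=O`. Sorted by what happens to the bonds, this step stands with steps that start from one molecule, from two public data sets, recomputed alike, in which likewise a carbon-hydrogen bond forms, a carbon-carbon bond breaks, a carbon-hydrogen bond breaks and a carbon-carbon single bond becomes a double bond. For the class it counts which bonds change and which of them share an atom, nothing else in the molecule; no member has more than 10 non-hydrogen atoms.

Start with the reactant, an open-chain ketone. What sits at C2? The carbonyl oxygen, the methylene carbon C9, and an imine carbon whose nitrogen bears a hydrogen. The imine carbon carries a hydrogen of its own, and its double bond to nitrogen stands next to the carbonyl group. C9 carries two hydrogens and is bonded to C3. What sits at C3? Two methyl groups and the hydrogen H3, beside C9. Now the changes in this step. H3 changes carbon: C3-H3 breaks and C2-H3 forms. C9-C2 breaks as well. C3-C9 rises to a double bond. At the saddle point the reacting atoms C2, C9, C3 and H3 form a ring of four atoms. What comes out? Two molecules in place of one: isobutene, whose C3 bears the two methyl groups and whose C9 is the methylene end, and an aldehyde, with the former H3 on C2.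

Electronic energies in the gas phase, barriers from the minimum at the reactant end of the path; both levels on geometries from B3LYP-D3(BJ)/def2-SVP. This step's barrier reads 71.2 kcal/mol at M06-2X/def2-TZVP and 71.4 kcal/mol at ωB97M-V/def2-TZVP, a move by +0.2 kcal/mol. For that change the class's median is +0.2 kcal/mol over 309 steps computed alike; eight of ten lie between -1.6 kcal/mol and +1.3 kcal/mol; this step lies inside that span. A small median move, +0.2 kcal/mol: the allowance is what to mind; for a next step of this class computed alike, add the class's median to its barrier at M06-2X/def2-TZVP and allow 1.8 kcal/mol either way for the barrier at ωB97M-V/def2-TZVP: it held in eight of ten or more of these steps. Taken as it is, this step's barrier at M06-2X/def2-TZVP misses the one at ωB97M-V/def2-TZVP by 0.2 kcal/mol; the class's median added gives a sum of 71.4 kcal/mol, 0.0 kcal/mol away: within the allowance. The 309 steps counted include this step.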